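Student: In `C[S@@:3](=[O:9])[CH2:2][CH2:1]c1ccco1>>C[S:3][OH:9].c1coc([CH:1]=[CH2:2])c1`, which bonds have to be made and which have to be broken?

Tutor: H1-O9 has to form, and H1-C1 and C2-S3 have to break. The step drawn here, read from left to right, is a sulfoxide syn elimination. The reactant `C[S@@:3](=[O:9])[CH2:2][CH2:1]c1ccco1` is a sulfoxide: S3, drawn as a stereocentre, bears a methyl group, O9 and the carbon C2. C2 is a methylene joined to C1, and C1 is a second methylene, which bears H1 and a furan ring, attached at the ring carbon next to the ring oxygen. That ring is five-membered, with four carbons and one oxygen. One product, `C[S:3][OH:9]`, is a sulfenic acid: O9 is drawn double-bonded to S3 in the reactant, and here it is single-bonded to S3 and carries the former H1. The other product, `[CH2:2]=[CH:1]c1ccco1`, is a vinylfuran, in which C1-C2 rises to a double bond, with C2 as the terminal methylene and C1 as the carbon on the ring.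

Barriers are heights above the reactant at its lowest located minimum; every barrier here is an electronic energy at B3LYP-D3(BJ)/def2-SVP; a solvent model enters by single points alone, on the geometries optimised in the gas phase. This step's barrier is 19.3 kcal/mol in the gas phase and 21.1 kcal/mol in a conductor-like polarizable continuum model of toluene: a change of +1.8 kcal/mol. Across the 106 steps counted in this class, the shift of the barrier has +1.1 kcal/mol as its median and +0.4 kcal/mol to +1.6 kcal/mol as the span of eight in ten; this step is one of the counted; it lies above that span. For a further step that belongs to this class, add 1.1 kcal/mol to the value in the gas phase, and the result estimates that step's barrier in the conductor-like model of toluene; that estimate has a margin of 0.7 kcal/mol, the farthest that the span runs from its median; that margin is on the change of medium alone; at 0.7 kcal/mol the margin is over half of the median's 1.1 kcal/mol: the rule says which way the barrier shifts rather than how far. On the present step 19.3 kcal/mol plus 1.1 kcal/mol comes out at 20.4 kcal/mol; the calculation in the conductor-like model of toluene gives 21.1 kcal/mol; the two lie 0.7 kcal/mol apart, inside the margin; with nothing added the gap would be 1.8 kcal/mol; a step past the span's end nearer the median may still be inside the margin, which goes by the longer side. Oxidised sulfur needs a larger basis than def2-SVP. This step's gas-phase barrier is better taken from ωB97M-V/def2-TZVP, which on the same geometries gives 32.0 kcal/mol.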